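Let us start with what stands on the board. The reactant is `N/N=C(\N)CC=O`, with labels `N/[N:7]=[C:2](\N)[CH2:9][CH:1]=O`. C2 sits in the middle: it is doubly bonded to N7, it carries an amino group, and it is singly bonded to the methylene carbon C9. N7 bears an amino group of its own. C9 holds the formyl carbon C1, which has its oxygen and one hydrogen. The product is `[CH2:9]=[C:2](N)[N:7](N)[CH:1]=O`, and there the formyl group stands on N7.

So we can write down what has to happen. C1-N7 forms. C9-C1 breaks. As drawn, C9-C2 rises to a double bond and C2-N7 drops to a single bond. The reacting atoms C1, C9, C2 and N7 form a ring of four atoms at the transition state.

What would one expect from the drawing alone? The forecaster reasoned that the lone pair on N7 would attack the formyl carbon as a nucleophile attacks a carbonyl. It thought that the new bond to nitrogen should therefore begin to form while the carbon-carbon bond would stretch only afterwards. The forecaster argued that the small ring should give poor overlap, and it expected no great driving force from a product that it mistook for a mere tautomer, though what moves is a formyl group and not a proton. The barrier was expected to be high for these reasons. The forecaster pictured the transition state near the middle of the path, and it expected one continuous event with no hidden intermediate.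

Now we walk the path, and we need two conventions. On energies: unless something else is named, an energy here is an electronic energy at B3LYP-D3(BJ)/def2-SVP in the gas phase, and a barrier is counted from the minimum at the reactant end of the path. On bonding: the bond orders are of Wiberg's kind, in the IAO basis.

We look at the reactant end and ask where C1 stands relative to N7 and to C9. In the calculation, at 1% of the stretch of the path in which the bonds change the electronic energy at B3LYP-D3(BJ)/def2-SVP in the gas phase is 8.2 kcal/mol above the minimum at the reactant end of the path, with C1-N7 at 2.28 Å (bond order 0.10), C9-C1 at 1.54 Å (0.95).

Next we ask where the top lies. Along this walk, the transition state comes at 55% of the stretch of the path in which the bonds change. The atoms around C1 are worth a look right there: at 55% of the stretch of the path in which the bonds change the electronic energy at B3LYP-D3(BJ)/def2-SVP in the gas phase is 34.3 kcal/mol above the minimum at the reactant end of the path, with C1-N7 at 1.55 Å (bond order 0.76), C9-C1 at 1.92 Å (0.56). Regarding position, the blind forecast that the transition state would be central holds: judged by how far the bond changes have come, the transition state is central.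

How do the two bonds at C1 compare at that top? The computed bond orders say that C1-N7 is further along than C9-C1 at the transition state. Each bond also has its own midpoint: C1-N7 reaches half of its change at 44% of the stretch of the path in which the bonds change, and C9-C1 reaches half of its change at 57% of that stretch. As to the sequence, the blind forecast that C1-N7 would change before C9-C1 along the path has the numbers leaning its way: they put C1-N7 ahead, though not by enough on every measure for a firm call.

How high is the climb? The path itself has a 34.3 kcal/mol barrier in electronic energy above the minimum at the reactant end of the path at B3LYP-D3(BJ)/def2-SVP in the gas phase. A single-point energy on the same geometries yields a 36.5 kcal/mol barrier in electronic energy above the minimum at the reactant end of the path at ωB97M-V/def2-TZVP//B3LYP-D3(BJ)/def2-SVP in the gas phase. The blind forecast of 40.0 kcal/mol for the barrier in electronic energy above the minimum at the reactant end of the path at B3LYP-D3(BJ)/def2-SVP in the gas phase lies 5.7 kcal/mol over the calculated value.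

Then we go on to the product end and look at the same two distances once again. There, at 99% of the stretch of the path in which the bonds change the electronic energy at B3LYP-D3(BJ)/def2-SVP in the gas phase is 6.2 kcal/mol above the minimum at the reactant end of the path, with C1-N7 at 1.41 Å (bond order 1.07), C9-C1 at 2.66 Å (0.03).

What remains is the shape of the whole profile between these two ends, and on that the blind forecast that the path would run in one stage holds: the path has a single stage.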